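As drawn, the step joins the azide `C[Si](C)(C)N=[N+]=[N-]` to an alkyne: `C[Si](C)(C)[N:6]=[N+:5]=[N-:9].C[C:2]#[C:3]c1ccco1>>C[Si](C)(C)[n:6]1[n:5][n:9][c:2](C)[c:3]1-c1ccco1`. N6 carries the trimethylsilyl group and bonds to C3, while the terminal N9 bonds to C2. C2 bears a methyl group and C3 bears the furan ring. In the 2-furyl member, the ring carbon attached to C3 is bonded to the ring oxygen. In the 3-furyl member, `C[C:2]#[C:3]c1ccoc1`, one ring carbon separates it from that oxygen. C3 is an atom that gains a bond, and the varied group sits directly on it.

The forecaster reasoned that the 2-furyl group would donate into the triple bond with more force than the 3-furyl group. A stronger donor on C3 would leave C2 with more negative character, which in fact suits the arriving N9, the azide's electrophilic end, but which the forecaster mistook for a slight mismatch that would raise the 2-furyl barrier. The forecaster expected the better conjugation of the 2-furyl ring to work against this by stabilizing the transition state. The forecaster judged the two effects to be opposed, and it concluded that the two barriers would land very close together.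

Here the level is ωB97M-V/def2-TZVP//B3LYP-D3(BJ)/def2-SVP in the gas phase, energies are told in electronic energy and a barrier is measured from the separated molecules, save where something else is named. The blind forecast that the two barriers would come out about the same does not hold: the barrier in electronic energy above the separated molecules at ωB97M-V/def2-TZVP//B3LYP-D3(BJ)/def2-SVP in the gas phase for the 2-furyl member, 21.5 kcal/mol, is lower than that for the 3-furyl member, 23.1 kcal/mol. On the size of the separation, the blind forecast of 0.6 kcal/mol for the gap between the two barriers in electronic energy above the separated molecules at ωB97M-V/def2-TZVP//B3LYP-D3(BJ)/def2-SVP in the gas phase came out 1.0 kcal/mol too small. In the calculation, the barrier in electronic energy above the separated molecules at ωB97M-V/def2-TZVP//B3LYP-D3(BJ)/def2-SVP in the gas phase of the 3-furyl member lies 1.6 kcal/mol above that of the 2-furyl member.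

The five reacting atoms N6, N5, N9, C2 and C3 form the ring at the transition state. Of its two forming bonds, the one to ask about is N6-C3 at the furan-bearing carbon, then N9-C2 at the methyl-bearing carbon. The bond orders are of Wiberg's kind, in the IAO basis, at B3LYP-D3(BJ)/def2-SVP. N9-C2 and N6-C3 are about equally far along at the transition state of the 2-furyl member, and at the transition state of the 3-furyl member, N9-C2 and N6-C3 are about equally far along. The transition state is early in both members. Across the pair, the two members are about the same in the mean share of their change in bond order that the two forming bonds have made, the share of its change in bond order that N6-C3 has made, the share of its change in bond order that N9-C2 has made and the synchronicity, all at the transition state.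

The step ends in the five-membered rings of `Cc1nnn([Si](C)(C)C)c1-c1ccco1` and `Cc1nnn([Si](C)(C)C)c1-c1ccoc1`. For these two products, the reaction energy in electronic energy between the separate, relaxed molecules of the two sides at ωB97M-V/def2-TZVP//B3LYP-D3(BJ)/def2-SVP in the gas phase for the 3-furyl member, -64.9 kcal/mol, is higher than that for the 2-furyl member, -66.2 kcal/mol. The geometry optimisations carry barriers of their own, and the barrier in electronic energy above the separated molecules at B3LYP-D3(BJ)/def2-SVP in the gas phase for the 3-furyl member, 17.5 kcal/mol, is higher than that for the 2-furyl member, 15.5 kcal/mol.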